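Student: Looking at `O=[C:4]=[CH:3]/[CH:8]=[CH:6]\[CH:2]=[CH:5]\Cl>>O=[C:4]1[CH:3]=[CH:8][CH:6]=[CH:2][C@@H:5]1Cl`, which bonds have to be made and broken, and what sits at the reacting atoms?

Tutor: One bond has to be made, C4-C5, and none has to be broken. As drawn, from left to right, this step is a six-electron ring closure of a dienylketene to a cyclohexa-2,4-dienone. The reactant is an open chain of six carbons, running C4, C3, C8, C6, C2, C5, with oxygen double-bonded to C4 at one end and chlorine on C5 at the other. The product is a six-membered ring, closed by the new bond. C4-C3, C8-C6 and C2-C5 each drop to a single bond, while C3-C8 and C6-C2 each rise to a double bond. C4 becomes the ring's carbonyl carbon, bonded to C3, C5 and oxygen. C5 becomes a saturated ring carbon carrying hydrogen and chlorine, and it is drawn as a stereocentre. The structures are the gas-phase ones throughout, and a solvent model is laid on them in single-point calculations; barriers are told in electronic energy, at B3LYP-D3(BJ)/def2-SVP; as its zero a barrier has the minimum at the reactant end of the path. For this step a barrier of 7.5 kcal/mol in the gas phase stands beside one of 6.9 kcal/mol in a conductor-like polarizable continuum model of acetonitrile, and the shift is -0.6 kcal/mol. Across the 67 steps counted in this class, a median shift of -0.4 kcal/mol is found, and a span of -0.5 kcal/mol to -0.1 kcal/mol for eight of ten; this step is one of the counted; it lies below that span. Where a further step of this class comes in, the barrier in the conductor-like model of acetonitrile is estimated as the one in the gas phase less 0.4 kcal/mol, in most cases within 0.3 kcal/mol, the farthest that the span runs from its median; what the margin covers is the shift's spread among the counted steps, not a model's error; more than half of the median shift is margin here (0.3 kcal/mol of 0.4 kcal/mol): the direction carries to a further step, the size much less so. With this step's own numbers the rule reads 7.5 kcal/mol less 0.4 kcal/mol, or 7.1 kcal/mol; in the conductor-like model of acetonitrile the calculation finds 6.9 kcal/mol, and that leaves 0.2 kcal/mol, inside the margin; the barrier in the gas phase, left as it is, lies 0.6 kcal/mol from the value computed in the conductor-like model of acetonitrile; the margin goes by the span's longer side, so a step past the end that lies nearer the median may still be inside it.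

How often such an estimate holds was counted on some computed cases of the class; for further cases it may hold less often.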